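As drawn, `Cc1ccc(/[N:2]=[CH:1]/[CH:9]=[C:7](/C)[CH3:6])cc1>>Cc1ccc([NH:2]/[CH:1]=[CH:9]\[C:7](C)=[CH2:6])cc1` starts from an imine whose nitrogen N2 bears a para-methylphenyl group and is doubly bonded to C1. C1 carries one hydrogen and is joined by a single bond to C9, which carries one hydrogen as well. C9 is doubly bonded to C7, and C7 bears two methyl groups. One of these is unlabelled; the other is C6, with its three hydrogens, one of which is H6. The atoms N2, C1, C9, C7 and C6 form an open chain of five atoms, with nitrogen at one end and the methyl carbon C6 at the other, and the only ring in the molecule is the benzene ring on N2. In the reaction H6 passes from one end of this chain to the other: H6-C6 breaks and H6-N2 forms. Along the chain, C6-C7 rises to a double bond, C7-C9 drops to a single bond, C9-C1 rises to a double bond and C1-N2 drops to a single bond. The product is a dienamine, in which N2 bears the former H6 and C6 is a methylene end on C7.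
38 reactions that we have computed ourselves make up a card (the numbers of one class's reactions, counted together) of this reaction's class: each is, as drawn, a [1,5] sigmatropic shift of hydrogen from a methyl group, cis to the imine carbon and facing the lone pair of nitrogen, to the nitrogen of a 1-azadiene, giving a dienamine; without exception they start from an aldimine of 3-methylbut-2-enal with a carbon group on nitrogen or an N-methyl aldimine of a 2-substituted 3-methylbut-2-enal. Electronic energies throughout, at ωB97M-V/def2-TZVP//B3LYP-D3(BJ)/def2-SVP in the gas phase; barriers are measured from the minimum at the reactant end of the path. The card's barriers have a median of 28.9 kcal/mol; eight of ten lie between 28.1 kcal/mol and 29.5 kcal/mol. The card checks itself: one member is left out and estimated by the median of the rest, and so each in turn; the mean miss is 0.5 kcal/mol, and for 100% of the members the estimate comes within two kcal/mol. Without this reaction in the count the card's median, its estimate, is 28.9 kcal/mol. Computed, this reaction's barrier comes to 29.0 kcal/mol. The range of eight in ten of the card's barriers has this one inside it. The estimate came out 0.1 kcal/mol too low, a miss smaller than the card's mean error of 0.5 kcal/mol. At the saddle point, eight of ten of the card's reactions show H6-N2 at 1.31 Å to 1.33 Å; estimate 1.32 Å, calculation 1.32 Å; eight of ten of the card's reactions show H6-C6 at 1.39 Å to 1.41 Å; estimate 1.40 Å, calculation 1.40 Å.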